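The ring of atoms in which the bonds change is assembled from two molecules, an azide and a terminal alkyne: `COC(=O)C[N:9]=[N+:4]=[N-:5].c1coc([C:1]#[CH:3])c1>>COC(=O)C[n:9]1[n:4][n:5][cH:3][c:1]1-c1ccco1`.

Which atoms belong to it? In the azide, N9 carries the methylene group next to the ester, and N9, N4 and N5 stand in a row. In the alkyne, C1 carries the furan ring and C3 carries the hydrogen. N9-C1 forms and N5-C3 forms, so the row of three nitrogens closes onto the two alkyne carbons. At the saddle point, these reacting atoms form a ring of five atoms. In the product, the furan ring stands on C1, the ester chain stands on N9, and these two ring atoms are neighbours.

The step drawn here, read from left to right, is a 1,3-dipolar cycloaddition of an azide to an alkyne.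

Where does the saddle point come from? The saddle point and the minima on both sides were optimised at B3LYP-D3(BJ)/def2-SVP, and each further level below is a single point on those geometries.

How high is the saddle point for these two molecules? Energies are given in electronic energy at B3LYP-D3(BJ)/def2-SVP in the gas phase and a barrier is counted from the separated molecules, unless something else is named. The calculation finds a barrier of 10.5 kcal/mol in electronic energy above the separated molecules at B3LYP-D3(BJ)/def2-SVP in the gas phase.

And what separates the two sides of the equation? The step comes with a -76.9 kcal/mol reaction energy in electronic energy between the separate, relaxed molecules of the two sides at B3LYP-D3(BJ)/def2-SVP in the gas phase.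

What do these two quantities read at another level, and how large is the shift in the barrier at each one? Take PBE0-D3(BJ)/def2-TZVP next. For the saddle point, the result is a barrier of 14.8 kcal/mol in electronic energy above the separated molecules at PBE0-D3(BJ)/def2-TZVP//B3LYP-D3(BJ)/def2-SVP in the gas phase. The two sides of the equation are separated by a -78.8 kcal/mol reaction energy in electronic energy between the separate, relaxed molecules of the two sides at PBE0-D3(BJ)/def2-TZVP//B3LYP-D3(BJ)/def2-SVP in the gas phase. With B3LYP-D3(BJ)/def2-SVP as the reference, PBE0-D3(BJ)/def2-TZVP//B3LYP-D3(BJ)/def2-SVP gives a barrier, counted from the separated molecules, that is 4.3 kcal/mol higher, in electronic energy in the gas phase.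

What remains is ωB97X-D/def2-SVP, applied to the same saddle point and minima. For the saddle point, this single point yields a barrier of 14.9 kcal/mol in electronic energy above the separated molecules at ωB97X-D/def2-SVP//B3LYP-D3(BJ)/def2-SVP in the gas phase. Between the two sides stands a -83.3 kcal/mol reaction energy in electronic energy between the separate, relaxed molecules of the two sides at ωB97X-D/def2-SVP//B3LYP-D3(BJ)/def2-SVP in the gas phase. With B3LYP-D3(BJ)/def2-SVP as the reference, ωB97X-D/def2-SVP//B3LYP-D3(BJ)/def2-SVP gives a barrier, counted from the separated molecules, that is 4.4 kcal/mol higher, in electronic energy in the gas phase.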